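In the step `C1CC([c:3]2[cH:1][cH:11][c:7]([O:4][CH2:13][CH:8]=[CH2:9])[cH:6][cH:2]2)C1>>C1CC([C:3]2=[CH:1][C@H:11]([CH2:9][CH:8]=[CH2:13])[C:7](=[O:4])[CH:6]=[CH:2]2)C1`, C11-C9 has to form and O4-C13 has to break. As drawn, from left to right, this step is a Claisen-type [3,3]-sigmatropic rearrangement of an allyl vinyl or allyl aryl ether, sulfide or amine.

In the reactant, O4 links the ring carbon C7 to the methylene carbon C13, and C13 carries the C8-C9 double bond. C11 is a ring carbon next to C7, and C3, opposite C7, holds the four-membered ring. The new bond joins the terminal carbon C9 to C11, which keeps its hydrogen. C7-O4 and C13-C8 rise to double bonds, and C8-C9 drops to a single bond. Within the six-membered ring, C1-C3 and C2-C6 rise to double bonds, while C11-C1, C11-C7, C7-C6 and C3-C2 drop to single bonds.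

The saddle point and the minima on both sides were optimised at B3LYP-D3(BJ)/def2-SVP, and every other level is a single point on those geometries. At the saddle point, C11, C7, O4, C13, C8 and C9 form the ring of the reacting atoms, and its shape is chair. How high is the barrier at the geometry's own level? What does each other level give for this one saddle point, and how far does each number lie from the first?

What follows is electronic energy at B3LYP-D3(BJ)/def2-SVP in the gas phase, with each barrier counted from the reactant at its lowest located minimum, wherever nothing else is named. The step has a barrier that comes to 34.7 kcal/mol in electronic energy above the reactant at its lowest located minimum at B3LYP-D3(BJ)/def2-SVP in the gas phase. The first single point shares its basis set with the geometry's level, and there the step has a barrier that comes to 38.1 kcal/mol in electronic energy above the reactant at its lowest located minimum at B3LYP/def2-SVP//B3LYP-D3(BJ)/def2-SVP in the gas phase. The next level keeps the dispersion-corrected method of the geometry on another basis set, and the calculation arrives at a barrier that comes to 32.7 kcal/mol in electronic energy above the reactant at its lowest located minimum at B3LYP-D3(BJ)/6-31G(d)//B3LYP-D3(BJ)/def2-SVP in the gas phase. A further level differs in both method and basis set, with a barrier that comes to 36.1 kcal/mol in electronic energy above the reactant at its lowest located minimum at PBE0-D3(BJ)/def2-TZVP//B3LYP-D3(BJ)/def2-SVP in the gas phase as its result. The last level also differs in both and has a barrier that comes to 39.1 kcal/mol in electronic energy above the reactant at its lowest located minimum at ωB97X-D/6-311+G(d,p)//B3LYP-D3(BJ)/def2-SVP in the gas phase.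

Now the two ends of the step. The geometry's own level has a reaction energy that comes to 9.9 kcal/mol in electronic energy between the reactant and the product, each at its lowest located minimum at B3LYP-D3(BJ)/def2-SVP in the gas phase. The single point on the shared basis set has a reaction energy that comes to 11.4 kcal/mol in electronic energy between the reactant and the product, each at its lowest located minimum at B3LYP/def2-SVP//B3LYP-D3(BJ)/def2-SVP in the gas phase. On the other basis set, the step shows a reaction energy that comes to 9.2 kcal/mol in electronic energy between the reactant and the product, each at its lowest located minimum at B3LYP-D3(BJ)/6-31G(d)//B3LYP-D3(BJ)/def2-SVP in the gas phase. The third single point brings a reaction energy that comes to 9.0 kcal/mol in electronic energy between the reactant and the product, each at its lowest located minimum at PBE0-D3(BJ)/def2-TZVP//B3LYP-D3(BJ)/def2-SVP in the gas phase. The fourth brings a reaction energy that comes to 6.2 kcal/mol in electronic energy between the reactant and the product, each at its lowest located minimum at ωB97X-D/6-311+G(d,p)//B3LYP-D3(BJ)/def2-SVP in the gas phase.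

The barriers can now be set against the geometry's own level, in the same order. On the shared basis set, going from B3LYP-D3(BJ)/def2-SVP to B3LYP/def2-SVP//B3LYP-D3(BJ)/def2-SVP, in electronic energy in the gas phase, raises the barrier, counted from the reactant at its lowest located minimum, by 3.4 kcal/mol. For the change of basis set, going from B3LYP-D3(BJ)/def2-SVP to B3LYP-D3(BJ)/6-31G(d)//B3LYP-D3(BJ)/def2-SVP, in electronic energy in the gas phase, lowers the barrier, counted from the reactant at its lowest located minimum, by 2.0 kcal/mol. For the first of the two levels that differ in both respects, going from B3LYP-D3(BJ)/def2-SVP to PBE0-D3(BJ)/def2-TZVP//B3LYP-D3(BJ)/def2-SVP, in electronic energy in the gas phase, raises the barrier, counted from the reactant at its lowest located minimum, by 1.4 kcal/mol. For the second, going from B3LYP-D3(BJ)/def2-SVP to ωB97X-D/6-311+G(d,p)//B3LYP-D3(BJ)/def2-SVP, in electronic energy in the gas phase, raises the barrier, counted from the reactant at its lowest located minimum, by 4.4 kcal/mol.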